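The reactant side as drawn holds two molecules: an enone, whose ketone carbonyl carries a methyl group and is joined to an alkene carbon that bears a second methyl group and a terminal methylene, and a five-membered cyclic enol ether.

`C[C:2](=[CH2:7])[C:5](C)=[O:4].C1C[CH:3]=[CH:1]O1>>C[C:2]1=[C:5](C)[O:4][C@H:3]2CCO[C@H:1]2[CH2:7]1`

Two bonds form, C7-C1 and O4-C3, and a six-membered oxygen-containing ring closes onto the five-membered one. The transition state has the exo shape, with a ring of six reacting atoms. In the calculation, where the path begins, the two partners lie side by side in one complex.

Bond by bond, the Wiberg order (IAO basis, at B3LYP-D3(BJ)/def2-SVP) at the reactant end of the path, then at the transition state, then at the product end: C7-C1 0.00, 0.46, 0.98; O4-C3 0.00, 0.32, 0.93; C2-C5 1.01, 1.32, 1.77; C7-C2 1.86, 1.39, 1.01; C5-O4 1.81, 1.47, 1.00; C1-C3 1.81, 1.38, 0.96.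

C7 is the terminal methylene carbon of the enone, and C1 is the alkene carbon of the enol ether that is bonded to the ring oxygen. For this pair of atoms the vibrational analysis is explicit: C7-C1 makes up 73% of the stretching of the two forming bonds in the transition state's imaginary mode (586i cm-1): the largest share.

In e, and once more in the order reactant end of the path, transition state, product end, the labelled atoms bear these IAO charges, at B3LYP-D3(BJ)/def2-SVP: C7 -0.23, -0.22, -0.25; C2 -0.04, -0.07, -0.06; C5 0.37, 0.27, 0.18; O4 -0.43, -0.45, -0.38; C1 0.06, 0.05, 0.08; C3 -0.25, -0.06, 0.08.

C3 is the other alkene carbon of the enol ether: it stands next to a ring methylene group, and in the product it carries the bond to O4, the former carbonyl oxygen. According to the computed charges, the largest shift toward positive charge among the labelled atoms on the way to the transition state is C3's: 0.19 e. By the transition state about half of the shift in charge on the labelled atoms has taken place.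

Two of the changing bonds end at C3, the new bond to O4 and the former double bond to C1. Added up over the changing bonds that end at one atom, the Wiberg orders at the reactant end of the path, at the transition state and at the product end come to: C3 (O4-C3 and C1-C3): 1.81, 1.70, 1.89, lowest at the transition state.

For the cycloaddition of the enone to the enol ether, the calculation gives a barrier of 29.2 kcal/mol in electronic energy above the separated molecules at ωB97M-V/def2-TZVP//B3LYP-D3(BJ)/def2-SVP in the gas phase.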